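`[CH:7]#[N+:8][CH2-:3].FC(F)[C:2]1=[CH:9]CCC1`

Let us begin with what sits where on the board. The alkene carbon C2 carries the difluoromethyl group and belongs to a five-membered carbocycle; its neighbour C9, in the same ring, carries one hydrogen. On the other molecule the chain runs from C7, a carbon with one hydrogen, through the positively charged N8 to C3, a methylene end with the negative formal charge. We write the step out in full: `[CH:7]#[N+:8][CH2-:3].FC(F)[C:2]1=[CH:9]CCC1>>FC(F)[C@@:2]12CCC[C@@H:9]1[CH:7]=[N:8][CH2:3]2`.

The step drawn here, read from left to right, is a 1,3-dipolar cycloaddition of a nitrile ylide to an alkene.

Reading across the arrow, C7-C9 forms, C3-C2 forms, C7-N8 drops from a triple to a double bond, and C9-C2 drops to a single bond. The product has a new five-membered ring of C2, C3, N8, C7 and C9, and this ring shares C2 and C9 with the carbocycle.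

The saddle point and the minima on both sides were optimised at B3LYP-D3(BJ)/def2-SVP; every other level we discuss is a single point on those geometries. So we have some questions for the board. How high does this saddle point stand at that level? What do the other levels give on the same geometries? And how large is the shift at each of them?

Unless something else is named, an energy here is an electronic energy at B3LYP-D3(BJ)/def2-SVP in the gas phase and a barrier is counted from the separated molecules. The calculation finds a 2.7 kcal/mol barrier above the separated molecules, in electronic energy at B3LYP-D3(BJ)/def2-SVP in the gas phase.

Now the single points, one functional after another on the same basis set. The first of them gives a 1.9 kcal/mol barrier above the separated molecules, in electronic energy at PBE0-D3(BJ)/def2-SVP//B3LYP-D3(BJ)/def2-SVP in the gas phase. Beside that number stands an 8.2 kcal/mol barrier above the complex of the two partners, in electronic energy at PBE0-D3(BJ)/def2-SVP//B3LYP-D3(BJ)/def2-SVP in the gas phase. The depth of the complex is no sharp number here: in a double-zeta basis close partners borrow each other's basis functions, and that lowers both the complex and the transition state by a few kcal/mol against the separated molecules. We stay with the same geometries and turn to the next name on the board. Here we find a 5.0 kcal/mol barrier above the separated molecules, in electronic energy at ωB97X-D/def2-SVP//B3LYP-D3(BJ)/def2-SVP in the gas phase. Changing the basis set alone, we reach a 7.8 kcal/mol barrier above the separated molecules, in electronic energy at ωB97X-D/def2-TZVP//B3LYP-D3(BJ)/def2-SVP in the gas phase.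

Now the other end of the path: what separates the product from the two reactants? We start with a reaction energy of -72.9 kcal/mol between the separate, relaxed molecules of the two sides, in electronic energy at B3LYP-D3(BJ)/def2-SVP in the gas phase. Next on the board stands a reaction energy of -82.9 kcal/mol between the separate, relaxed molecules of the two sides, in electronic energy at PBE0-D3(BJ)/def2-SVP//B3LYP-D3(BJ)/def2-SVP in the gas phase. Then comes a reaction energy of -81.9 kcal/mol between the separate, relaxed molecules of the two sides, in electronic energy at ωB97X-D/def2-SVP//B3LYP-D3(BJ)/def2-SVP in the gas phase. The last entry is a reaction energy of -76.1 kcal/mol between the separate, relaxed molecules of the two sides, in electronic energy at ωB97X-D/def2-TZVP//B3LYP-D3(BJ)/def2-SVP in the gas phase.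

We return to the saddle point and set each single-point barrier beside the one from the geometry's own level. For the first single point, from B3LYP-D3(BJ)/def2-SVP to PBE0-D3(BJ)/def2-SVP//B3LYP-D3(BJ)/def2-SVP the barrier, counted from the separated molecules, moves by 0.8 kcal/mol: the two values count as about the same; both barriers are in electronic energy in the gas phase. For the second, from B3LYP-D3(BJ)/def2-SVP to ωB97X-D/def2-SVP//B3LYP-D3(BJ)/def2-SVP the barrier, counted from the separated molecules, rises by 2.3 kcal/mol; both barriers are in electronic energy in the gas phase. For the third, from B3LYP-D3(BJ)/def2-SVP to ωB97X-D/def2-TZVP//B3LYP-D3(BJ)/def2-SVP the barrier, counted from the separated molecules, rises by 5.1 kcal/mol; both barriers are in electronic energy in the gas phase.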